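How high is the barrier when a copper complex meets a brominated purine? The partners are a purine bearing two propargyl sulfide groups and a copper complex of a diamine and a pyrrolidinone: `C#CCSc1n[c:4]([Br:6])nc2nc(SCC#C)n(C)c12.[Cu:5]<-1(<-[NH](CC[NH:3]1C)C)[N:1]1CCCC1=[O:2]>>[Cu:5]<-1([c:4]2nc(SCC#C)c3c(nc(SCC#C)n3C)n2)([N:1]2CCCC2=[O:2])([Br:6])<-[NH](C)CC[NH:3]1C`. Br6 sits on C4, between two ring nitrogens of the pyrimidine ring. One propargyl sulfide group sits on the pyrimidine ring and the other on the imidazole ring, and a methyl group sits on an imidazole nitrogen. What happens here is the cleavage of an aryl-halogen bond at a neutral copper complex, an oxidative addition. As drawn, Cu5-C4 and Cu5-Br6 form while C4-Br6 breaks. The neural network potential OrbMol v2 supplied the energies and coordinates. At the start Cu5 holds dimethylethylenediamine and a deprotonated pyrrolidinone. The pyrrolidinone holds Cu5 through N1, and O2 is its carbonyl oxygen, while H3 is the hydrogen on an amine nitrogen of the diamine. The two drawn molecules form a single complex at the start. The aryl halide is not yet bound to Cu5 at the start, and its approach is part of the climb.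

The forecaster saw the structures, the type of step, the method and a remark on the start, and no number. The forecaster read Cu5 as an electron-rich centre, with the anionic nitrogen N1 and the amine arms of the diamine pushing density onto the metal and toward the C4-Br6 antibonding orbital, though it judged that copper gives up electrons reluctantly and that the insertion stayed costly. It reasoned that C4, set between two ring nitrogens of an electron-poor fused heteroaromatic, was a strong acceptor that brought the barrier well below that of an ordinary aryl bromide and lent the saddle point some nucleophilic-displacement character. It dismissed the propargyl groups and the methyl group as remote. It also judged that dispersion and the amine hydrogens, H3 among them, held the aryl halide at the start, and it added a charge for losing part of that contact. For the end it expected a crowded metal centre with strong bonds to C4 and N1 and a weak bond to Br6, somewhat uphill, with the electron-poor aryl group stabilising the new Cu5-C4 bond. It placed the saddle point fairly late for Cu5-C4, with C4-Br6 stretched only in part.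

OrbMol v2 aims to copy ωB97M-V/def2-TZVPD, and a small network taught at that level on like steps corrected the electronic energies. All three points were computed as singlets. The measure is gas-phase electronic energy, from the starting form. The step requires a climb of 14.8 kcal/mol to the saddle point. The start is one located arrangement of the partners, in one conformer, which need not be the lowest. The guess for the barrier, 23.0 kcal/mol, proved 8.2 kcal/mol too high. The electronic energies hold no zero-point energy. Counted from the start, the final form is 10.6 kcal/mol higher. The guess for the end minus the start, 7.0 kcal/mol, was 3.6 kcal/mol too low. The profile closes with a return barrier of 4.2 kcal/mol.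

The geometry of the path follows. At the start C4-Br6 is 1.90 Å, at the transition state 2.20 Å, at the end 2.80 Å. The guess for C4-Br6 at the transition state, 2.15 Å, ended up 0.05 Å too short. Cu5-C4 runs from 2.03 Å at the saddle to 1.89 Å at the end. The guess of 2.00 Å for Cu5-C4 in the transition structure was 0.03 Å too short. At the transition state Cu5-Br6 is 2.39 Å, at the end 2.33 Å. Cu5-N1 moves from 1.98 Å at the saddle to 1.93 Å at the end. The angle C4-Cu5-Br6 passes from 59° in the transition state to 82° at the end, and at the transition state the angle N1-Cu5-C4 is 96°, at the end 86°. The contact H3···O2 goes from 2.4 Å at the start to 1.8 Å in the transition state and to 1.9 Å at the end. The earlier and later steps of the cycle were not computed. One nitrogen of the chelating ligand is held only loosely by copper once this step has ended.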